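Two molecules enter this step: a chain in which a methyl-bearing carbon with a formal negative charge is joined through a formally positive nitrogen to a further nitrogen that carries an amino group, and ammonia.

`C[C-:1]=[N+:3]=[N:6]N.[NH3:9]>>C/[CH:1]=[N:3]/[N:6](N)[NH2:9]`

The product is a hydrazone with two amino groups on its terminal nitrogen. As drawn, C1-H9 forms, N6-N9 forms and N9-H9 breaks. In the calculation, where the path begins, the two partners lie side by side in one complex.

Reactant end of the path, transition state, product end: in that order, the named atoms' IAO charges, at B3LYP-D3(BJ)/def2-SVP, in e: C1 -0.07, -0.03, -0.02; H9 0.23, 0.20, 0.12; N9 -0.71, -0.66, -0.45; N6 -0.15, -0.04, 0.05; N3 0.10, -0.13, -0.21.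

N3 is the central nitrogen of the chain, drawn with the formal positive charge and placed between the methyl-bearing carbon and the amino-substituted nitrogen; on the way to the transition state N3 has become more negative by 0.23 e: the largest such shift among the named atoms. N6 is its neighbour, the nitrogen that already holds one amino group and accepts the nitrogen of ammonia as a second substituent; the largest shift toward positive charge among the named atoms on the way to the transition state is N6's: 0.11 e.

Bond by bond, the Wiberg order (IAO basis, at B3LYP-D3(BJ)/def2-SVP) at the reactant end of the path, the transition state, the product end: C1-H9 0.01, 0.50, 0.92; N6-N9 0.00, 0.36, 1.01; N9-H9 0.94, 0.44, 0.01; N6-N3 1.55, 1.31, 1.08.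

Over the bonds that form or break (C1-H9, N6-N9 and N9-H9), and not over those that only change their order, the synchronicity at the transition state comes to 0.87; at 1 all of them would have gone through the same share of their change in bond order. The transition state has a single imaginary frequency of 1476i cm-1; of the stretching of the three forming and breaking bonds in that mode N9-H9 makes up the largest share, 55%. N6 is one of the atoms named above at which two of the changing bonds end, and for it the calculation lists the Wiberg orders of an atom's own changing bonds, summed at the reactant end of the path, then at the transition state, then at the product end: N6 (N6-N9 and N6-N3): 1.55, 1.67, 2.09, with a value at the transition state that is neither its lowest nor its highest by as much as 0.10.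

For the addition of the N9-H9 bond of ammonia across the chain, the computed profile shows a barrier in electronic energy above the separated molecules at ωB97M-V/def2-TZVP//B3LYP-D3(BJ)/def2-SVP in the gas phase that comes to 31.7 kcal/mol.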